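`O=c1o[c:1](C(F)(F)F)[cH:9][cH:2][cH:6]1.CS[C:7]#[CH:5]>>CS[C:7]1=[CH:5][C@@H:6]2C(=O)O[C@@:1]1(C(F)(F)F)[CH:9]=[CH:2]2`

`O=c1o[c:1](-c2ccccc2)[cH:9][cH:2][cH:6]1.CS[C:7]#[CH:5]>>CS[C:7]1=[CH:5][C@H:6]2C(=O)O[C@:1]1(c1ccccc1)[CH:9]=[CH:2]2`

One class holds both reactions shown: taken from left to right as drawn, either one is a Diels-Alder reaction of a 2-pyrone with an alkyne.

The two reactions differ at one place: the trifluoromethyl member has a trifluoromethyl group on C1 of the pyrone, and the phenyl member has a phenyl group there. On the left-hand side of each reaction stand two molecules: the substituted pyrone and the alkyne, which bears a methylthio group on C7 and a hydrogen on C5. The right-hand side of each holds one bridged bicyclic molecule. Two bonds are new on the right-hand side, C6-C5 and C1-C7, and a new ring closes through C1, C7, C5, C6, C2 and C9. The ring oxygen and the carbonyl carbon of the pyrone now form a bridge between C1 and C6. No link between atoms is gone, but bond orders change. With the pyrone drawn with double bonds at C9-C1 and C6-C2, each of these two drops to a single bond, and C2-C9 rises to a double bond. The triple bond C5-C7 drops to a double bond. The changed group sits on C1 on both sides. On the left-hand side, C1 is a ring carbon bonded to the ring oxygen and C9; on the right-hand side, it is a bridgehead bonded to the ring oxygen, C9 and C7. The group therefore stands on one atom of the new bond C1-C7, and neither atom of C6-C5 bears it.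

Neither the kind of energy nor the medium changes: each number is an electronic reaction energy in the gas phase; reaction energies are ranked with their signs, the more negative being the lower, and not ranked at 1.0 kcal/mol or less apart; the same structures, those optimised at B3LYP-D3(BJ)/def2-SVP, are used at both levels; either member's reaction energy is a difference between the separate, relaxed molecules of the two sides: right-hand side less left-hand side.

At B3LYP-D3(BJ)/def2-SVP the reaction energy of the trifluoromethyl member is -38.9 kcal/mol and that of the phenyl member -34.6 kcal/mol; the two differ by 4.3 kcal/mol, with the trifluoromethyl member the lower.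

For the reaction energy at B3LYP-D3(BJ)/def2-TZVP the calculation returns -31.2 kcal/mol for the trifluoromethyl member and -27.8 kcal/mol for the phenyl member, so that the trifluoromethyl member lies 3.4 kcal/mol lower.

On paper, the phenyl member's reaction forwards and the trifluoromethyl member's backwards add up to an exchange, whose energy is the phenyl member's reaction energy less the trifluoromethyl member's.

The step from B3LYP-D3(BJ)/def2-SVP to B3LYP-D3(BJ)/def2-TZVP changes the reaction energy of the trifluoromethyl member by +7.7 kcal/mol and that of the phenyl member by +6.8 kcal/mol; the difference reads +4.3 kcal/mol at B3LYP-D3(BJ)/def2-SVP and +3.4 kcal/mol at B3LYP-D3(BJ)/def2-TZVP and so changes by 0.9 kcal/mol.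

From 315 reactions of this class 533 pairs were formed and counted: signs aside, the median is 7.0 kcal/mol for a reaction energy's shift and 0.5 kcal/mol for a difference's change, and 1.0 kcal/mol bounds the change in eight pairs out of ten; ranking is possible at B3LYP-D3(BJ)/def2-SVP for 414 pairs: at B3LYP-D3(BJ)/def2-TZVP the ranking comes out the same in 377, opposite in none, too close to call in 37; that count includes this pair.

On a further pair from this class, no correction is applied: the difference at B3LYP-D3(BJ)/def2-SVP is taken over at B3LYP-D3(BJ)/def2-TZVP, and eight times out of ten that misses by 1.0 kcal/mol or less; in 377 of the 414 ranked pairs the lower member stays the same; single reaction energies are shifted at least twice as much, 7.0 kcal/mol against 0.5 kcal/mol in the median; the counts compare one setting with the other and give no verdict on either level.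

In this pair the difference changes by 0.9 kcal/mol, within the rule's 1.0 kcal/mol; and the trifluoromethyl member keeps the lower reaction energy from B3LYP-D3(BJ)/def2-SVP to B3LYP-D3(BJ)/def2-TZVP.

How often such an estimate holds was counted on some computed cases of the class; for further cases it may hold less often.

On the same geometries the more reliable ωB97M-V/def2-TZVP gives reaction energies of -41.0 kcal/mol for the trifluoromethyl member and -38.1 kcal/mol for the phenyl member.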